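At the reactant end of the path, before any bond has started to change, the step is written as `COCc1ccccc1[C:9]1=[CH:2][C:10](=[O:6])[C:3](=[O:7])[O:5]1>>COCc1ccccc1[C:9]([CH:2]=[C:10]=[O:6])=[O:5].[C-:3]#[O+:7]`. The step drawn here, read from left to right, is a loss of carbon monoxide from a furan-2,3-dione to an alpha-oxoketene. The reactant, `COCc1ccccc1[C:9]1=[CH:2][C:10](=[O:6])[C:3](=[O:7])[O:5]1`, is one neutral molecule. Its ring has five members: O5, C3, C10, C2 and C9, in that order, with C9 bonded back to O5. The ring oxygen O5 is therefore bonded to two carbons, C3 and C9. C3 is a carbonyl carbon, double-bonded to O7, and its ring neighbour C10 is another carbonyl carbon, double-bonded to O6, so the two carbonyl groups stand on adjacent ring atoms. C3 and C10 carry no substituents beyond these oxygens. C2 carries one hydrogen and is double-bonded to C9. C9 carries the aryl group: a benzene ring joined to C9 through one of its carbons, with a methoxymethyl group on the neighbouring ring carbon. That group consists of a methylene carbon bonded to the benzene ring and an ether oxygen bonded to a methyl group, and none of its bonds changes in this step.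

The right-hand side holds two molecules. The smaller, `[C-:3]#[O+:7]`, consists of C3 and O7 alone, drawn with a triple bond, a formal negative charge on C3 and a formal positive charge on O7. The other, `COCc1ccccc1[C:9]([CH:2]=[C:10]=[O:6])=[O:5]`, holds all the remaining atoms, and its chain runs from the aryl group through C9 and C2 to C10.

Between these two sides, no bond forms between atoms that were not already bonded. Two bonds break: O5-C3 and C3-C10. Both of them end at C3, so that atom departs with O7 attached, and the ring opens. C3-O7 rises to a triple bond. At the other end of the broken ring, O5 stays on C9, and O5-C9 rises to a double bond. C2-C9 drops to a single bond, and C10-C2 rises to a double bond. C9 is then a ketone carbon bearing the aryl group, and C10 is double-bonded to both C2 and O6. The hydrogen stays on C2, between the ketone carbon and the ketene carbon.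

Counted from the minimum at the reactant end of the path, the energies are electronic, at B3LYP-D3(BJ)/def2-SVP in the gas phase; how far a bond has come is measured by the share made of its change in Wiberg bond order from end to end of the path. The barrier comes to 28.2 kcal/mol, the reaction energy to +17.7 kcal/mol. The saddle point in numbers: O5-C3 2.06 Å (bond order 0.25) and C3-C10 2.08 Å (bond order 0.36). There the two breaking bonds have come 67% of their way on the mean; in its class, 158 steps computed alike, the median is 69% and eight of ten lie between 65% and 74%: this step lies inside that span. Up to a reaction energy of +18.8 kcal/mol, their median, these steps make up the less uphill half, with saddle points at a median of 67%; the other half at 72%: in this class the bonds have come less far at the saddle points of the less uphill steps; this step is of the less uphill half. Three classes, computed alike and ordered by their median reaction energies, each with that median and, behind it, the median of how far the bonds have come at its saddle points: a 1,3-dipolar cycloaddition of a nitrile imine to an alkene, 273 steps: -56.0 kcal/mol, 23%; a retro-Diels-Alder loss of an alkene from a bicyclooctadiene to an arene, 43 steps: -10.3 kcal/mol, 50%; this step's class, 158 steps: +18.8 kcal/mol, 69%. Over the steps of this step's class the bond in O5-C3's place is the further along at the saddle point in 78 of every 100, the one in C3-C10's place in 0; in 22 the two are level or no call can be made; in this step O5-C3 is the further along. Eight of ten or more of the steps of this step's class keep within 5 points of its median; allow for as much on a next step of the class; less far the less uphill that next step is.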